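The bonds to be made, and those that lose a bond order, are named by the labels of `CC(C)/[CH:4]=[S+:7]/[O-:6].CNC(=O)[CH:5]=[CH2:2]>>CNC(=O)[C@@H:5]1[O:6][S:7][C@H:4](C(C)C)[CH2:2]1`: C4-C2 and O6-C5 form, while C4-S7 and C2-C5 each drop to a single bond. As drawn, from left to right, this step is a 1,3-dipolar cycloaddition of a sulfine (a thiocarbonyl oxide) to an alkene. No bond breaks outright, and all three atoms of the unit C4, S7, O6 remain in the product. The sulfine carries an isopropyl group and a hydrogen at C4, and its sulfur, S7, is doubly bonded to C4 and singly bonded to O6. As drawn, S7 bears the formal positive charge and O6 the formal negative charge, and the isopropyl group and O6 stand trans across the C4-S7 double bond. The alkene partner is an acrylamide: C2 is the terminal methylene carbon, and C5 bears one hydrogen and the amide carbonyl carbon, whose nitrogen carries a methyl group and a hydrogen. The two ends of the sulfine unit are paired with the two ends of the alkene: C4 with the methylene end C2, and O6 with the amide-bearing C5. The S7-O6 bond is drawn single on both sides of the arrow. The transition state is endo, with the amide carbonyl group s-cis to the C2-C5 double bond, and its reacting atoms form a ring of five atoms. New in the product is a saturated ring of five members, closed by C4-C2 and O6-C5, with the sequence C5, O6, S7, C4, C2. S7 and O6 carry no formal charge there; C4 now bears the isopropyl group and a hydrogen, C5 the amide group and a hydrogen, and C2 is a ring methylene group. C4 and C5 are drawn as stereocentres. On geometries from B3LYP-D3(BJ)/def2-SVP throughout: electronic energies in the gas phase, with barriers from the separated molecules. This step's barrier is 14.2 kcal/mol at M06-2X/def2-TZVP and 14.4 kcal/mol at ωB97M-V/def2-TZVP: it moves by +0.2 kcal/mol. The class's own record, 423 steps computed alike: a median move of +0.3 kcal/mol, eight of ten from -0.3 kcal/mol to +0.8 kcal/mol: this step lies inside that span. The class's median move, +0.3 kcal/mol, is small: what counts on a next step of this class computed alike is the allowance: the barrier at M06-2X/def2-TZVP with the median added came within 0.6 kcal/mol of the barrier at ωB97M-V/def2-TZVP in eight of ten or more of these steps. For this step the sum is 14.5 kcal/mol and the barrier at ωB97M-V/def2-TZVP 14.4 kcal/mol: 0.1 kcal/mol apart, within the allowance.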